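`C1CCC[C:8](=[O+:7][O-:2])CC1.[OH2:5]>>C1CCC[C:8]([O:7][OH:2])([OH:5])CC1`

`C1CCC[C:8](=[O+:7][O-:2])CC1.C[OH:5]>>C[O:5][C:8]1([O:7][OH:2])CCCCCC1`

The pair shown is made of two reactions of a single class: each time, from left to right as drawn, an addition of the O-H bond of a single water or alcohol molecule across a carbonyl oxide, computed in the gas phase.

A single change separates the two reactions: the group on O5, a hydrogen atom in the hydrogen member and a methyl group in the methyl member. The left-hand side of each member holds two separate molecules. One of them is common to both: a seven-membered carbon ring whose ring atom C8 is doubly bonded to O7, with O7 formally positive and bonded to the formally negative terminal O2. The other is water in the hydrogen member and methanol in the methyl member, with O5 bonded to H5 and to the varied group. The right-hand side of each member holds one neutral molecule, in which the ring atom C8 bears O5 and a hydroperoxy group made up of O7, O2 and H5. In both members C8-O5 and O2-H5 are new bonds, O5-H5 is lost, and C8-O7 drops to a single bond. The varied group sits directly on O5, an atom whose bonds change, on each side: next to H5 on the left-hand side and next to C8 on the right-hand side. The product of the hydrogen member thus carries a hydroxy group on C8, that of the methyl member a methoxy group.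

The level B3LYP-D3(BJ)/def2-SVP and the gas phase are common to the four reaction energies; either member's reaction energy is a difference between the separate, relaxed molecules of the two sides: right-hand side less left-hand side; reaction energies are ranked with their signs, the more negative being the lower, and not ranked at 1.0 kcal/mol or less apart; reactants and products keep the structures optimised at B3LYP-D3(BJ)/def2-SVP, where their harmonic frequencies are computed as well; in the free energies the temperature is 298.15 K and each molecule is an ideal gas at 1 atm; two molecules end as one in both reactions: translation and rotation are given up for vibration, a loss of entropy that the free energy counts and the electronic energy does not.

The hydrogen member's reaction energy in electronic energy amounts to -41.4 kcal/mol, the methyl member's to -41.0 kcal/mol: too close to call, the difference being 0.4 kcal/mol.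

For the reaction energy in free energy the calculation returns -26.5 kcal/mol for the hydrogen member and -25.1 kcal/mol for the methyl member; the difference comes to 1.4 kcal/mol, and the lower value belongs to the hydrogen member.

The methyl member's reaction energy less the hydrogen member's equals the energy of an exchange on paper, in which the methyl member's reaction runs forwards and the hydrogen member's backwards.

The step from electronic energy to free energy changes the reaction energy of the hydrogen member by +14.9 kcal/mol and that of the methyl member by +15.9 kcal/mol; with its sign, the difference is +0.4 kcal/mol before and +1.4 kcal/mol after the change, 1.0 kcal/mol apart.

For 132 counted pairs from 95 reactions of the class, the median shift of a reaction energy is 15.4 kcal/mol in size, the median change of a difference 0.7 kcal/mol; eight in ten differences change by 1.6 kcal/mol or less; for the 87 pairs that can be ranked in electronic energy, the ranking in free energy is the same in 79, reversed in 1 and too close to call in 7; this pair is one of the pairs counted for the class.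

Given a further pair from this class, carry the difference in electronic energy over unchanged; eight times out of ten the difference in free energy lies within 1.6 kcal/mol of that; in 79 of the 87 ranked pairs the lower member stays the same; one reaction energy alone shifts by 15.4 kcal/mol in the median, at least double the 0.7 kcal/mol of a difference; agreement between the two settings is counted; the accuracy of the harmonic treatment is a separate matter.

This pair's own difference changes by 1.0 kcal/mol between the two settings, within the rule's 1.6 kcal/mol; no ranking can be given in electronic energy; in free energy the hydrogen member is the lower.

How often such an estimate holds was counted on some computed cases of the class; for further cases it may hold less often.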